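Every atom keeps its partners on both sides of this step, and one drawing serves for start and end alike: `Nc1sc2cc[cH:9][c:10](-[c:7]3[cH:4]cc(S(=O)(=O)NC[C@H]4CCNC4)c(S(N)(=O)=O)[c:8]3-[c:3]3nnn[nH]3)[c:2]2[n:1]1`. A neural network potential named OrbMol v2 provided both energies and geometries. Read the drawing from its left end. You find an amino group on a thiazole ring, and that ring is fused to a benzene ring to make a benzothiazole. The bond C10-C7 carries you from there to another benzene ring. That ring holds a tetrazole, a sulfamoyl group and a sulfonamide, whose nitrogen leads through a methylene group to a pyrrolidine ring with a marked stereocentre. All of these ride along as passengers.

What moves, then? The step is the passage of two joined aromatic rings through one plane. Which atoms flank the moving bond? Next to the axis, C9 bears a hydrogen, C2 belongs to a fused ring, C4 bears a hydrogen and C8 bears an aryl ring. And who meets whom on the way? Going through the plane brings C2 past C4 and C9 past C8.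

The drawing leaves the rest open, and you can put it as a short list of questions. How far do the rings turn from one another at each stage? How tight do the edges get as they go by? Does the link between the rings give way, and does the angle beside it open? What does the crossing cost you, and where does it end?

Take the turning first. The twist of one ring against the other is about 70° in the first minimum, 2° in the transition structure and about 60° in the second minimum. The torsion angle C2-C10-C7-C8 measures -176° at the transition state. Now follow the edges, one at a time. On the edge where C2 faces C4, the closest contact at the transition state is N1···H4 at 1.95 Å. At the transition state, where C9 meets C8, H9···C3 is down to 2.12 Å. Next, keep your eye on the link itself. C10-C7 is 1.49 Å in the first minimum, 1.51 Å at the saddle point and 1.49 Å in the second minimum. In the first minimum the angle C2-C10-C7 is 119°, at the transition state 123°, in the second minimum 120°. The potential was fitted to ωB97M-V with def2-TZVPD. That completes the shapes at the three stages, and the energies come next. What do you pay? Gas-phase electronic energy is meant, counted from the starting minimum. The crossing costs you a climb of 12.9 kcal/mol to the saddle point. The path was traced from a single initial conformer. And where do you arrive? The end lies at 0.4 kcal/mol against the start, which counts as level. That finishes the route you have walked. A second flat form, C2 beside C8, was left out.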